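`c1ccc([N+:8](=[CH2:2])[O-:5])cc1.O=C1OC[CH:1]=[CH:3]1`

Exam question: in the step drawn below, which atoms of the two molecules become bonded, which bonds change, and what stands at each reacting atom?

A phenyl ring sits on N8 and a carbonyl group stands next to C3 in the reaction as drawn, `c1ccc([N+:8](=[CH2:2])[O-:5])cc1.O=C1OC[CH:1]=[CH:3]1>>O=C1OC[C@H:1]2[O:5][N:8](c3ccccc3)[CH2:2][C@@H:3]12`.

The step drawn here, read from left to right, is a 1,3-dipolar cycloaddition of a nitrone to an alkene.

The nitrone `[CH2:2]=[N+:8]([O-:5])c1ccccc1` is a chain of three atoms. C2 is a methylene end with two hydrogens, double-bonded to N8. N8 carries the formal positive charge and the phenyl ring, and a single bond joins it to O5, which carries the formal negative charge.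

The other molecule, `O=C1[CH:3]=[CH:1]CO1`, is a five-membered ring of four carbons and one oxygen, a cyclic ester. Its ring oxygen is bonded to the carbonyl carbon on one side and to a methylene carbon on the other. The double bond of the ring joins C1 and C3, each bearing one hydrogen. C3 is bonded to the carbonyl carbon, and C1 to the ring methylene carbon.

On the product side two bonds are new. C2-C3 forms between the methylene end of the nitrone and the ring carbon beside the carbonyl group. O5-C1 forms between the nitrone oxygen and the ring carbon beside the ring methylene. C2-N8 drops to a single bond, and C3-C1 drops to a single bond.

The product `O=C1OC[C@H:1]2[O:5][N:8](c3ccccc3)[CH2:2][C@@H:3]12` holds a new five-membered ring of C1, O5, N8, C2 and C3, which shares the atoms C1 and C3 with the ester ring. N8 and O5 carry no formal charge there, and C1 and C3 are drawn as stereocentres.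

Each reaction energy is taken between the separate, relaxed molecules of the two sides; the geometries come from B3LYP-D3(BJ)/def2-SVP and stay the same at both levels; electronic energies in the gas phase are used throughout.

This step's reaction energy reads -28.6 kcal/mol at B3LYP/def2-SVP and -34.9 kcal/mol at B3LYP-D3(BJ)/def2-SVP; that is a shift of -6.3 kcal/mol.

Within the class, over 482 counted steps, the same change of level shifts the reaction energy by -7.4 kcal/mol in the median, by -9.0 kcal/mol to -6.1 kcal/mol in eight of ten; among those counted, this step lies inside that span.

For a further step in this class, the reaction energy at B3LYP-D3(BJ)/def2-SVP is estimated as the one at B3LYP/def2-SVP less 7.4 kcal/mol, give or take 1.6 kcal/mol, that span's farthest reach from its median; it is the shift's spread that the margin measures: how near either level comes to the true value is another matter.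

Applied to this step, the rule turns -28.6 kcal/mol into -36.0 kcal/mol (less 7.4 kcal/mol); the value computed at B3LYP-D3(BJ)/def2-SVP is -34.9 kcal/mol; 1.1 kcal/mol apart, inside the margin.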